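`Fc1cc(F)cc(/[CH:6]=[CH:9]/[CH2:8][B:4](Cl)Cl)c1>>Fc1cc(F)cc([C@H:6]([CH:9]=[CH2:8])[B:4](Cl)Cl)c1`

`N#CC/[CH:6]=[CH:9]/[CH2:8][B:4](Cl)Cl>>N#CC[C@H:6]([CH:9]=[CH2:8])[B:4](Cl)Cl`

Taken from left to right as drawn, each of the two reactions is a 1,3-borotropic shift of an allylboron compound.

Same reacting atoms in the 3,5-difluorophenyl member and the cyanomethyl member: C6, C9, C8 and B4, with two chlorines on B4. On the left-hand side of each reaction, C6 and C9 are the two alkene carbons, C8 is a methylene, and B4 is bonded to C8. On the right-hand side, B4 is bonded to C6, which is now a saturated carbon with one hydrogen, and C9 and C8 form a vinyl group with C8 as its terminal methylene. The bond changes are shared by both reactions: B4-C6 is the new bond and B4-C8 is lost; C8-C9 rises to a double bond and C9-C6 drops to a single bond.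

The one group that is changed stands on C6. In the 3,5-difluorophenyl member it is a benzene ring with two fluorines, attached through a ring carbon; in the cyanomethyl member it is a methylene bearing the cyano group, attached through that methylene carbon. So the group is directly on an atom whose bonds change, on both sides: on the left-hand side on the alkene end, with C9 and C8 between C6 and B4; on the right-hand side on the carbon that bears B4.

Reaction energies are ranked with their signs, the more negative being the lower, and not ranked at 1.0 kcal/mol or less apart; both reaction energies are defined alike: the difference between the reactant and the product, each at its lowest located minimum, with the left-hand side subtracted; the same structures, optimised at B3LYP-D3(BJ)/def2-SVP, are used for both kinds of energy, and the harmonic frequencies come from that level; only the kind of energy changes; level and medium stay B3LYP-D3(BJ)/def2-SVP and the gas phase; the zero-point-corrected energy of a molecule is its electronic energy together with what its harmonic vibrations hold at absolute zero.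

The reaction energies in electronic energy are 6.2 kcal/mol (the 3,5-difluorophenyl member) and 1.7 kcal/mol (the cyanomethyl member), so that the cyanomethyl member lies 4.5 kcal/mol lower.

The 3,5-difluorophenyl member's reaction energy in the zero-point-corrected energy amounts to 5.9 kcal/mol, the cyanomethyl member's to 1.9 kcal/mol; the two differ by 4.0 kcal/mol, with the cyanomethyl member the lower.

Subtracting the 3,5-difluorophenyl member's reaction energy from the cyanomethyl member's gives the energy of a formal exchange: the cyanomethyl member's reaction forwards, the 3,5-difluorophenyl member's backwards.

From electronic energy to the zero-point-corrected energy, -0.3 kcal/mol is the shift of the 3,5-difluorophenyl member's reaction energy and +0.2 kcal/mol that of the cyanomethyl member's: the difference goes from -4.5 kcal/mol to -4.0 kcal/mol, a change of 0.5 kcal/mol.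

In this class, where 128 pairs of 93 reactions are counted, one reaction energy shifts by 0.2 kcal/mol and a pair's difference by 0.4 kcal/mol (median sizes); in eight pairs out of ten the difference changes by 0.5 kcal/mol at most; ranking is possible in electronic energy for 103 pairs: in the zero-point-corrected energy the ranking comes out the same in 102, opposite in none, too close to call in 1; the pairs counted for the class include this pair.

Given a further pair from this class, take the difference as it stands in electronic energy and use that value in the zero-point-corrected energy: eight pairs out of ten stay within 0.5 kcal/mol; the lower member stays the lower in 102 of 103 pairs that can be ranked; in this class one reaction energy alone shifts no more than a difference changes: 0.2 kcal/mol against 0.4 kcal/mol in the median; the 0.5 kcal/mol reflects how the differences scatter, not how accurate the harmonic treatment is.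

In this pair the difference changes by 0.5 kcal/mol, within the rule's 0.5 kcal/mol; and the cyanomethyl member keeps the lower reaction energy from electronic energy to the zero-point-corrected energy.

How often such an estimate holds was counted on some computed cases of the class; for further cases it may hold less often.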